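`C[Si](C)(C)C[C:2](=O)[O:7]/[CH:1]=[N:8]/C`

N8-C2 to make, O7-C2 to break, both in this drawing: `C[Si](C)(C)C[C:2](=O)[O:7]/[CH:1]=[N:8]/C>>C[Si](C)(C)C[C:2](=O)[N:8](C)[CH:1]=[O:7]`. As drawn, from left to right, this step is a Mumm rearrangement. Notes to self, left side: this is one open-chain molecule, and its reacting atoms run in the chain C2, O7, C1, N8. C2 is a carbonyl carbon with a doubly bonded oxygen of its own, a single bond to O7, and a methylene group that links it to a silicon bearing three methyl groups. O7 bridges C2 and C1. C1 carries one hydrogen and is double-bonded to N8, and N8 carries a methyl group. Right side: an open-chain isomer, an imide, whose reacting atoms run in the chain O7, C1, N8, C2. N8 is the nitrogen between two carbonyl carbons, C1 and C2, with three single bonds in all, the third to its methyl group. O7 is now the carbonyl oxygen on C1, a formyl carbon. N8-C2 is the new bond and O7-C2 is lost, with C2 passing from O7 to N8. C1-O7 rises to a double bond. C1-N8 drops to a single bond. Neither side has a formal charge on any atom.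

A reaction energy is the difference between the reactant and the product, each at its lowest located minimum; the two levels differ in how the energy is computed, not in the structures: the geometries are those of B3LYP-D3(BJ)/def2-SVP; the energies are electronic, in the gas phase. The reaction energy of this step is -20.5 kcal/mol at B3LYP-D3(BJ)/def2-SVP, -18.7 kcal/mol at B3LYP-D3(BJ)/def2-TZVP, a shift of +1.8 kcal/mol. For this class (147 counted steps), the same change of level shifts the reaction energy by +2.1 kcal/mol in the median, by +1.2 kcal/mol to +2.8 kcal/mol in eight of ten; this step, one of those counted, lies inside that span. As to a further step of the class, the class's rule gives that step's reaction energy at B3LYP-D3(BJ)/def2-TZVP as the one at B3LYP-D3(BJ)/def2-SVP plus 2.1 kcal/mol, give or take 0.9 kcal/mol, as far as that span reaches from the median; such a margin covers the move from one level to the other and says nothing of the error left at the second. This step by the rule: -20.5 kcal/mol plus 2.1 kcal/mol comes to -18.4 kcal/mol, where B3LYP-D3(BJ)/def2-TZVP gives -18.7 kcal/mol, a gap of 0.3 kcal/mol, inside the margin.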